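`Brc1ccc([C:3]2=[CH:2][C@H:5]([SiH3:4])[CH:8]=[CH:7]2)cc1`

Take Si4-C8, the bond that has to be made, and Si4-C5, the bond that has to be broken, and read them off the reaction as drawn: `Brc1ccc([C:3]2=[CH:2][C@H:5]([SiH3:4])[CH:8]=[CH:7]2)cc1>>Brc1ccc([C:3]2=[CH:7][C@@H:8]([SiH3:4])[CH:5]=[CH:2]2)cc1`.

What is the reactant? You have `[SiH3][C@@H]1C=CC(c2ccc(Br)cc2)=C1`, a cyclopentadiene ring that carries a silyl group and an aryl group. And the product? You have `[SiH3][C@H]1C=CC(c2ccc(Br)cc2)=C1`. Set the two strings side by side and you find the same atoms in the same sequence, with only the mark of handedness changed: the two structures are mirror images of each other.

As drawn, from left to right, this step is a [1,5]-sigmatropic shift of a silyl group around a cyclopentadiene ring.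

Now walk round the ring with me. Five carbons make it up: C3, C2, C5, C8 and C7, and C7 is bonded back to C3. Where does the silyl group sit in the reactant? It sits on C5, the one saturated ring carbon, which also bears one hydrogen. The double bonds of the reactant are C3-C2 and C8-C7. What are the neighbours of C5? They are C2 on one side and C8 on the other. C8 is where the silyl group ends up, and in the reactant it bears one hydrogen.

And the aryl group? It stands on C3: a phenyl ring with a bromine para to the bond that joins it to the cyclopentadiene ring. C3 is bonded to C2 and C7, so it touches neither C5 nor C8. The aryl group therefore sits one atom away from each of the two carbons that trade the silyl group. C2 and C7 each bear one hydrogen.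

What has to happen to the double bonds? Si4-C8 forms and Si4-C5 breaks in the same step. C5-C2 rises to a double bond, and C7-C3 rises to a double bond. C8-C7 drops to a single bond, and C3-C2 drops to a single bond.

What do you have at the end? C8 is now the saturated ring carbon, with the silyl group and one hydrogen, and C5 is a doubly bonded carbon with one hydrogen. C3 keeps its aryl group and is doubly bonded in both structures, to C2 in the reactant and to C7 in the product.

Energies are electronic, at B3LYP-D3(BJ)/def2-SVP in the gas phase, counted from the minimum at the reactant end of the path; how far a bond has come means the share made of its change in Wiberg bond order between the path's two ends. The barrier comes to 14.2 kcal/mol, the reaction energy to -0.1 kcal/mol. The saddle point in numbers: Si4-C8 2.16 Å (bond order 0.42) and Si4-C5 2.16 Å (bond order 0.43). At the saddle point the two forming and breaking bonds have come 50% of their way on the mean; its class, 152 steps computed alike, has a median of 51%, with eight of ten from 49% to 54%: this step lies at the lower edge of that span, within a point of its end. Cut in two at their median reaction energy, +1.4 kcal/mol, these steps part so: the half with the lower reaction energies has its saddle points at a median of 50%, the other half at 52%: in this class the bonds have come less far at the saddle points of the steps with the lower reaction energies; this step is of the half with the lower reaction energies. The 87 classes computed alike, cut in three by their median reaction energies: in the most downhill third (-107.9 kcal/mol to -31.5 kcal/mol) the classes' saddle points lie at a median of 27%, in the middle third at 39%, in the third at the uphill end (-9.5 kcal/mol to +39.7 kcal/mol) at 51%; this step's class, at +1.4 kcal/mol, is of the last third; for related steps textbooks know this direction, the more downhill the earlier the saddle point, as the Hammond postulate. Within 3 points of the median of this step's class: there lie eight of ten or more of its steps, and so much a next step of the class has to allow for; less far the lower that next step's reaction energy.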